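Question: in the step `COC(=O)[N-:3][N+:7](C)=[CH2:6].C/[CH:5]=[CH:9]/[N+](=O)[O-]>>COC(=O)[N:3]1[N:7](C)[CH2:6][C@@H:9]([N+](=O)[O-])[C@@H:5]1C`, which bonds change between the labelled atoms, what is each molecule on either side, and how does the step stand within its class?

Two bonds have to be made, C6-C9 and N3-C5, while C6-N7 drops to a single bond and C9-C5 drops to a single bond.

As drawn, from left to right, this step is a 1,3-dipolar cycloaddition of an azomethine imine to an alkene.

The dipole is a neutral molecule with two formal charges: N3 is negative and carries the methoxycarbonyl group, and N7 is positive, carries a methyl group and is double-bonded to the methylene end C6. The alkene is drawn trans, with the nitro group on C9 and a methyl group on C5. The product is a saturated five-membered ring of the atoms N3, N7, C6, C9 and C5, and the formal charges on N3 and N7 are gone. In that ring C9 and C5 are drawn as stereocentres, each with one hydrogen, and C6 is a methylene group between N7 and C9.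

Only the level of the energy changes: the geometries are those of B3LYP-D3(BJ)/def2-SVP; all energies are electronic energies in the gas phase; a reaction energy is the difference between the separate, relaxed molecules of the two sides.

This step's reaction energy is -41.4 kcal/mol at B3LYP/def2-SVP and -50.0 kcal/mol at B3LYP-D3(BJ)/def2-SVP; that is a shift of -8.6 kcal/mol.

Within the class, over 238 counted steps, the median shift is -8.8 kcal/mol, with eight of ten between -10.7 kcal/mol and -7.3 kcal/mol; this step, one of those counted, lies inside that span.

Given a further step of the class, its reaction energy at B3LYP/def2-SVP less 8.8 kcal/mol stands for the one at B3LYP-D3(BJ)/def2-SVP, with a margin of 1.9 kcal/mol, as far as that span reaches from the median; that margin is on the change of level alone.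

For this step the rule yields -41.4 kcal/mol less 8.8 kcal/mol, that is -50.2 kcal/mol, where B3LYP-D3(BJ)/def2-SVP gives -50.0 kcal/mol; 0.2 kcal/mol apart, inside the margin.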